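Look at the drawing, and ask which groups sit on the reacting atoms: `COCC(C)(C)[CH:2]=[O+:8][BH3-:7]>>COCC(C)(C)[CH2:2][O:8][BH2:7]`. As drawn, from left to right, this step is a hydride shift from boron to carbon in the Lewis adduct of a borane and a carbonyl compound. What sits on C2? You see one hydrogen, the double bond to O8, and a carbon bearing two methyl groups and a methoxymethyl group. And what sits on O8? It carries the formal positive charge and is bonded to B7, which carries the formal negative charge and three hydrogens, H7 among them. The reactant is an aldehyde whose oxygen is bonded to boron. Which bonds change? B7-H7 breaks, H7 passes to C2, and the H7-C2 bond forms. C2-O8 drops to a single bond. What do you have in the product? C2 is a methylene carbon bonded to O8, B7 has two hydrogens, and neither O8 nor B7 carries a formal charge. The barriers told here are electronic energies, all at B3LYP-D3(BJ)/def2-SVP; a solvent model enters by single points alone, on the geometries optimised in the gas phase; each barrier stands above the reactant at its lowest located minimum. This step has a barrier of 18.1 kcal/mol in a conductor-like polarizable continuum model of acetonitrile and one of 18.6 kcal/mol in the SMD (solvation model based on density) continuum model of acetonitrile: a change of +0.5 kcal/mol. With 257 steps of this class counted, the barrier shifts by a median of +0.6 kcal/mol, in eight of ten steps by +0.3 kcal/mol to +0.8 kcal/mol; this step belongs to those counted and lies within that span. If a further step of this class is in question, the barrier in the conductor-like model of acetonitrile plus 0.6 kcal/mol serves as the estimate of the one in the SMD model of acetonitrile, in most cases within 0.3 kcal/mol, the span's greatest distance from the median; the margin takes up the spread of the shift: how near a continuum model comes to a real solvent is another matter. Taking this step as the case, 18.1 kcal/mol plus 0.6 kcal/mol is 18.7 kcal/mol; in the SMD model of acetonitrile the calculation finds 18.6 kcal/mol, a distance of 0.1 kcal/mol, inside the margin; the barrier in the conductor-like model of acetonitrile, left as it is, lies 0.5 kcal/mol from the value computed in the SMD model of acetonitrile.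

How often such an estimate holds was counted on some computed cases of the class; for further cases it may hold less often.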